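The reaction as drawn is `C[c:7]1[cH:2][cH:6]c(=O)o[cH:5]1.Br[C:4]#[CH:3]>>C[C:7]1=[CH:2][C@H:6]2C(=O)O[C@@H:5]1[CH:3]=[C:4]2Br`. As drawn, from left to right, this step is a Diels-Alder reaction of a 2-pyrone with an alkyne. On the pyrone, C5 carries a hydrogen and sits between the ring oxygen and C7, and C7 bears the methyl group. C6 also carries a hydrogen, and its two ring neighbours are C2 and the carbonyl carbon. The pyrone is a six-membered ring with its ester group built into the ring. The alkyne has two carbons: C4 bears the bromine and C3 bears a hydrogen. Two bonds form, C6-C4 and C5-C3. C6-C2 drops to a single bond, C7-C5 drops to a single bond, and C2-C7 rises to a double bond. C4-C3 drops to a double bond. The product is a bicycle with C5 and C6 as its bridgehead carbons, and three two-atom bridges run between them: C7 and C2, C3 and C4, and the carbonyl carbon with the ester oxygen.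

A barrier is counted from the separated molecules; nothing was optimised in a solvent model: the gas-phase geometries are kept, and the energy in such a model is computed on them as they are; every barrier here is an electronic energy at B3LYP-D3(BJ)/def2-SVP. In the gas phase this step's barrier is 18.7 kcal/mol; in a conductor-like polarizable continuum model of acetonitrile it is 19.1 kcal/mol: the change of medium shifts the barrier by +0.4 kcal/mol. Among the steps counted for the class, 389 in all, the same change of medium shifts the barrier by +1.3 kcal/mol in the median, and by +0.4 kcal/mol to +2.2 kcal/mol in eight of ten; this step belongs to those counted and lies at the lower edge of that span. If a further step of this class is in question, its barrier in the gas phase plus 1.3 kcal/mol stands for the one in the conductor-like model of acetonitrile; the margin on that is 0.9 kcal/mol, the farthest that the span runs from its median; the margin speaks of the shift alone and leaves open whether the continuum model is right; at 0.9 kcal/mol the margin is over half of the median's 1.3 kcal/mol: the rule says which way the barrier shifts rather than how far. Worked through for this step, 18.7 kcal/mol plus 1.3 kcal/mol equals 20.0 kcal/mol; the barrier computed in the conductor-like model of acetonitrile is 19.1 kcal/mol, so that 0.9 kcal/mol lies between the two, inside the margin; had nothing been added, only 0.4 kcal/mol would lie between the two: this step is served better without the rule.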